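Question: for the step `C[CH3:7].[H]/N=[C:9](/C)[N:2](C)C>>C[NH:2]C.[H]/N=[C:9](/C)[CH2:7]C`, which bonds change, how far do two kinds of calculation on one set of geometries differ on its barrier, and what is to be allowed for on a next step of its class? The reacting carbon of ethane, C7, bears a methyl group and three hydrogens, one of which is H7. The partner is an amidine: its C9 bears a methyl group, a double bond to an imine nitrogen carrying one hydrogen, and a single bond to N2, and N2 bears two methyl groups. The steps classed with this one are steps that start from two molecules, taken from a public data set and computed anew; they share one pattern of bonds with it: a carbon-carbon bond forms, a hydrogen-nitrogen bond forms, a carbon-hydrogen bond breaks and a carbon-nitrogen bond breaks. Membership goes by the changing bonds and by which of them share an atom, not by what else the molecules bear; the largest member has 10 non-hydrogen atoms. In this step C7-H7 breaks, which takes H7 off the ethane carbon. N2-C9 breaks as well, which takes the dimethylamino group off the amidine carbon. C9-C7 forms and N2-H7 forms, in the same step. At the saddle point C7, H7, N2 and C9 form a ring of four atoms. New in the products are these two bonds: N2 now bears the former H7 beside its two methyl groups, in dimethylamine `CNC`, and C9 now bears an ethyl group through C7, in the imine `[H]/N=C(/C)CC`. Both barriers are electronic energies in the gas phase, counted from the separated molecules, on geometries from B3LYP-D3(BJ)/def2-SVP. This step's barrier reads 81.1 kcal/mol at B3LYP-D3(BJ)/def2-SVP and 83.9 kcal/mol at ωB97M-V/def2-TZVP, a move by +2.8 kcal/mol. The 130 steps of its class computed alike show +4.6 kcal/mol in the median for that change, eight of ten between +3.1 kcal/mol and +6.4 kcal/mol: this step lies under the lower end of that span. For a next step of this class computed alike, add the class's median to its barrier at B3LYP-D3(BJ)/def2-SVP and allow 1.8 kcal/mol either way for the barrier at ωB97M-V/def2-TZVP: in the class itself that held for eight of ten or more of the steps. Left as it stands, this step's 81.1 kcal/mol at B3LYP-D3(BJ)/def2-SVP lies 2.8 kcal/mol from its barrier at ωB97M-V/def2-TZVP; the sum with the median, 85.7 kcal/mol, is 1.8 kcal/mol off, within the allowance; that allowance is the span's longer side from the median: a step can lie beyond the end nearer the median and within the allowance. This step is itself among the 130 steps counted.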